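Start with what sits around the reacting atoms in `c1cncc(/[C:3]([CH:4]=[CH2:6])=[CH:9]/[CH:1]=[CH:10]\[CH3:11])c1>>c1cncc([C:3](=[CH:4]/[CH3:6])/[CH:9]=[CH:1]\[CH:10]=[CH2:11])c1`. A pyridine ring hangs on C3, in the middle of an open carbon chain. C3 also carries a vinyl group that ends in the methylene carbon C6, and C3 is double-bonded to C9. From C9 the chain runs through C1 to C10, which bears the methyl carbon C11. C11 holds H11. Between the two sides, H11-C11 breaks and H11-C6 forms. C1-C9, C3-C4 and C11-C10 each rise to a double bond, while C10-C1, C9-C3 and C4-C6 each drop to a single bond.

As drawn, from left to right, this step is a [1,7]-sigmatropic hydrogen shift.

The forecaster pictured one cyclic transition state and no intermediates, with the two chain ends brought together. The forecaster reasoned that the cost of that approach and of a partly broken bond to H11 would set the barrier. The forecaster judged that neither the pyridine ring nor the methyl group would do much electronically. The forecaster reasoned that the hydrogen would move as a neutral atom, with little charge building up at either end. The ring might twist out of conjugation as the chain curls, and that should add to the cost. For the step as a whole, the forecaster compared the alkenes on the two sides. The forecaster judged the substitution patterns to match almost exactly, with the ring conjugated to a full triene on both sides. The step should land close to even and should tip slightly downhill because the methyl group would end up on the more substituted alkene.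

Unless something else is named, an energy here is an electronic energy at ωB97M-V/def2-TZVP on geometries from B3LYP-D3(BJ)/def2-SVP in the gas phase, and a barrier is counted from the reactant at its lowest located minimum. The calculation finds a barrier in electronic energy above the reactant at its lowest located minimum at ωB97M-V/def2-TZVP//B3LYP-D3(BJ)/def2-SVP in the gas phase that comes to 27.6 kcal/mol. The blind forecast of 24.0 kcal/mol for the barrier in electronic energy above the reactant at its lowest located minimum at ωB97M-V/def2-TZVP//B3LYP-D3(BJ)/def2-SVP in the gas phase came out 3.6 kcal/mol too low.

Next comes a barrier in electronic energy with zero-point energy above the reactant at its lowest located minimum at ωB97M-V/def2-TZVP//B3LYP-D3(BJ)/def2-SVP in the gas phase that comes to 25.3 kcal/mol. Enthalpy then brings a barrier in enthalpy above the reactant at its lowest located minimum at ωB97M-V/def2-TZVP//B3LYP-D3(BJ)/def2-SVP in the gas phase that comes to 24.2 kcal/mol. The harmonic free energy shows a barrier in free energy (harmonic, 1 atm) above the reactant at its lowest located minimum at ωB97M-V/def2-TZVP//B3LYP-D3(BJ)/def2-SVP in the gas phase that comes to 27.2 kcal/mol.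

The treatment of low modes after Grimme places each vibration's entropy between that of a harmonic oscillator and that of a free rotor, closer to the rotor the softer the vibration, while zero-point energy and enthalpy stay harmonic. That treatment gives a barrier in free energy (low modes after Grimme, 1 atm) above the reactant at its lowest located minimum at ωB97M-V/def2-TZVP//B3LYP-D3(BJ)/def2-SVP in the gas phase that comes to 26.8 kcal/mol. A change of standard state brings a barrier in free energy (harmonic, 1 M) above the reactant at its lowest located minimum at ωB97M-V/def2-TZVP//B3LYP-D3(BJ)/def2-SVP in the gas phase that comes to 27.2 kcal/mol and a barrier in free energy (low modes after Grimme, 1 M) above the reactant at its lowest located minimum at ωB97M-V/def2-TZVP//B3LYP-D3(BJ)/def2-SVP in the gas phase that comes to 26.8 kcal/mol.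

Now for where the step leads. The step shows a reaction energy in electronic energy between the minima at the two ends of the path at B3LYP-D3(BJ)/def2-SVP in the gas phase that comes to -0.6 kcal/mol. It also shows a reaction energy in electronic energy between the minima at the two ends of the path at ωB97M-V/def2-TZVP//B3LYP-D3(BJ)/def2-SVP in the gas phase that comes to -0.2 kcal/mol. The calculation adds a reaction energy in electronic energy between the separate, relaxed molecules of the two sides at ωB97M-V/def2-TZVP//B3LYP-D3(BJ)/def2-SVP in the gas phase that comes to 0.8 kcal/mol. The blind forecast of -1.0 kcal/mol for the reaction energy in electronic energy between the separate, relaxed molecules of the two sides at ωB97M-V/def2-TZVP//B3LYP-D3(BJ)/def2-SVP in the gas phase came out 1.8 kcal/mol too low, which counts as a hit.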